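Take a look at what is drawn before you think about energies. The two molecules are `C=C[N:4]=[N+:3]=[N-:7]` and `COC(=O)O[CH:5]=[C:6](C)C`. In the azide a vinyl group sits on N4, N3 stands in the middle of the chain, and N7 at the other end carries no substituent. In the alkene, C5 holds one hydrogen and the oxygen of the methyl carbonate group, while C6 holds two methyl groups. Which atoms can meet? The two ends of the azide, N4 and N7, must join the two alkene carbons, and there are two ways to pair them.

The path named methyl-bearing carbon at substituted nitrogen is drawn `C=C[N:4]=[N+:3]=[N-:7].COC(=O)O[CH:5]=[C:6](C)C>>C=C[N:4]1[N:3]=[N:7][C@H:5](OC(=O)OC)[C:6]1(C)C`: N4-C6 forms, and N7-C5 forms. The path named methyl-bearing carbon at terminal nitrogen is drawn `C=C[N:4]=[N+:3]=[N-:7].COC(=O)O[CH:5]=[C:6](C)C>>C=C[N:4]1[N:3]=[N:7][C:6](C)(C)[C@H:5]1OC(=O)OC`: N4-C5 forms, and N7-C6 forms. Each product has a ring of five atoms, with the vinyl group still on N4. So what differs between the two products? In one, C6 with its methyl groups is bonded to N4; in the other, C5 with the carbonate group is bonded to N4.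

What might you make of that from the structures alone? The forecaster reasoned that the oxygen on C5 would put the largest filled-orbital coefficient on C6, and, mistakenly, that the two methyl groups would reinforce this; methyl groups on C6 in fact push the other way, towards C5. It reasoned that the empty orbital of the azide would be largest on N7. The forecaster argued that matching these two ends would make N7-C6 the strongest developing bond. It thought that the other pairing would be a mismatch of polarization. The forecaster judged that N7, a bare nitrogen, would approach the two methyl groups on C6 freely. The forecaster expected that the methyl-bearing carbon at terminal nitrogen path would have the lower barrier, and it guessed a size for the gap.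

Unless the sentence names something else, read every energy as electronic energy at ωB97M-V/def2-TZVP on geometries from B3LYP-D3(BJ)/def2-SVP in the gas phase and every barrier as measured from the separated molecules. On the direction: the blind forecast that the methyl-bearing carbon at terminal nitrogen path would have the lower barrier holds: the barrier in electronic energy above the separated molecules at ωB97M-V/def2-TZVP//B3LYP-D3(BJ)/def2-SVP in the gas phase on the methyl-bearing carbon at terminal nitrogen path, 20.0 kcal/mol, is lower than that on the methyl-bearing carbon at substituted nitrogen path, 22.4 kcal/mol. The blind forecast of 4.0 kcal/mol for the gap by which the methyl-bearing carbon at terminal nitrogen path would lie below the other, both barriers taken in electronic energy above the separated molecules at ωB97M-V/def2-TZVP//B3LYP-D3(BJ)/def2-SVP in the gas phase, came out 1.6 kcal/mol too large, which counts as a hit.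

Now follow each path to its transition state, where in both cases the reacting atoms form a ring of five atoms. By bond order is meant the Wiberg bond order in the IAO basis, by charge the IAO charge, at B3LYP-D3(BJ)/def2-SVP. How far have the new bonds come? Start with the path named for the substituted nitrogen: N4-C6 has covered 30% of the way to its product bond order at the transition state of the methyl-bearing carbon at substituted nitrogen path, and N7-C5 has covered 38% of the way to its product bond order. Turn to the other path, and you find that N4-C5 has covered 30% of the way to its product bond order at the transition state of the methyl-bearing carbon at terminal nitrogen path, and N7-C6 has covered 39% of the way to its product bond order. The transition state is early in both paths.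

Where does that leave the two paths? The methyl-bearing carbon at terminal nitrogen path is favoured over the methyl-bearing carbon at substituted nitrogen path, of the paths computed, and the barrier in electronic energy above the separated molecules at ωB97M-V/def2-TZVP//B3LYP-D3(BJ)/def2-SVP in the gas phase of the methyl-bearing carbon at terminal nitrogen path lies 2.4 kcal/mol below that of the methyl-bearing carbon at substituted nitrogen path.

What can you read from the charges? The two paths are about the same in the charge on N4 and the charge on N7, all at the transition state. The alkene carbons deserve a look as well. On the substituted-nitrogen path the calculation has a charge of 0.07 e on C6 at the transition state of the methyl-bearing carbon at substituted nitrogen path and a charge of 0.03 e on C5. The terminal-nitrogen path shows a charge of 0.08 e on C5 at the transition state of the methyl-bearing carbon at terminal nitrogen path and a charge of 0.02 e on C6.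

And the two products? The reaction energy in electronic energy between the separate, relaxed molecules of the two sides at ωB97M-V/def2-TZVP//B3LYP-D3(BJ)/def2-SVP in the gas phase on the methyl-bearing carbon at terminal nitrogen path, -37.2 kcal/mol, is lower than that on the methyl-bearing carbon at substituted nitrogen path, -31.2 kcal/mol.

Finally, put the two barriers side by side once more: the barrier in electronic energy above the separated molecules at B3LYP-D3(BJ)/def2-SVP in the gas phase on the methyl-bearing carbon at substituted nitrogen path, 15.7 kcal/mol, is higher than that on the methyl-bearing carbon at terminal nitrogen path, 13.1 kcal/mol.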